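We start with the ring of five reacting atoms at the saddle point, and to name them we put the step on the board: `[N-:1]=[N+:3]=[O:5].FC(F)(F)c1ccc([C:9]#[CH:8])cc1>>FC(F)(F)c1ccc(-[c:9]2[n:1][n:3][o:5][cH:8]2)cc1`. As drawn, from left to right, this step is a 1,3-dipolar cycloaddition of nitrous oxide to an alkyne.

Let us read the drawing atom by atom. On the left, nitrous oxide is a chain: N1 is bonded to N3 and N3 to O5, with the formal negative charge on N1 and the formal positive charge on N3. The alkyne has its triple bond between C8 and C9. C8 carries the hydrogen, and C9 carries the benzene ring, which has the trifluoromethyl group at its para position. On the right, N1 is joined to C9 and O5 to C8, so the two ends of the chain have closed onto the two alkyne carbons. Two bonds form, N1-C9 and O5-C8. The atoms N1, N3, O5, C8 and C9 are the ones in the ring at the saddle point.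

The drawing leaves two things open for us. How high does the saddle point stand above the separated molecules? And how far does that number differ from one level of theory to another?

Our structures have one origin: the saddle point and the minima on both sides were optimised at B3LYP-D3(BJ)/def2-SVP, and every other level is a single point on those geometries. The setting, unless another is named: electronic energy, B3LYP-D3(BJ)/def2-SVP, the gas phase, with a barrier measured from the separated molecules.

We begin where the saddle point was found, and the calculation gives a barrier of 24.6 kcal/mol in electronic energy above the separated molecules at B3LYP-D3(BJ)/def2-SVP in the gas phase. Now the single points, with the two levels that differ only in basis set side by side, then the third. The first of them yields a barrier of 28.2 kcal/mol in electronic energy above the separated molecules at M06-2X/6-31G(d)//B3LYP-D3(BJ)/def2-SVP in the gas phase. Its neighbour on the board carries a barrier of 30.4 kcal/mol in electronic energy above the separated molecules at M06-2X/6-311+G(d,p)//B3LYP-D3(BJ)/def2-SVP in the gas phase. The third single point arrives at a barrier of 27.7 kcal/mol in electronic energy above the separated molecules at PBE0-D3(BJ)/def2-TZVP//B3LYP-D3(BJ)/def2-SVP in the gas phase.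

What stands on the product side of the board? Where the geometries were optimised, we write down a reaction energy that comes to -44.4 kcal/mol in electronic energy between the separate, relaxed molecules of the two sides at B3LYP-D3(BJ)/def2-SVP in the gas phase. The first single point returns a reaction energy that comes to -50.9 kcal/mol in electronic energy between the separate, relaxed molecules of the two sides at M06-2X/6-31G(d)//B3LYP-D3(BJ)/def2-SVP in the gas phase. The second brings a reaction energy that comes to -44.0 kcal/mol in electronic energy between the separate, relaxed molecules of the two sides at M06-2X/6-311+G(d,p)//B3LYP-D3(BJ)/def2-SVP in the gas phase. The third has a reaction energy that comes to -46.8 kcal/mol in electronic energy between the separate, relaxed molecules of the two sides at PBE0-D3(BJ)/def2-TZVP//B3LYP-D3(BJ)/def2-SVP in the gas phase.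

Now we go back to the saddle point and take the shifts against the geometry's own level, in the same sequence. For the first single point, in electronic energy in the gas phase, the change from B3LYP-D3(BJ)/def2-SVP to M06-2X/6-31G(d)//B3LYP-D3(BJ)/def2-SVP raises the barrier, counted from the separated molecules, by 3.6 kcal/mol. For the second, in electronic energy in the gas phase, the change from B3LYP-D3(BJ)/def2-SVP to M06-2X/6-311+G(d,p)//B3LYP-D3(BJ)/def2-SVP raises the barrier, counted from the separated molecules, by 5.8 kcal/mol. And for the third, in electronic energy in the gas phase, the change from B3LYP-D3(BJ)/def2-SVP to PBE0-D3(BJ)/def2-TZVP//B3LYP-D3(BJ)/def2-SVP raises the barrier, counted from the separated molecules, by 3.1 kcal/mol.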